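Student: What has to happen for `[NH:5]=[C:8](N)[NH2:6]` and `[H]/N=[CH:3]\[CH2:2]C` to give `CC` and `[H]/N=C\N/C(N)=N/[H]`, and how high is the hill?

Tutor: Read the drawing before anything else. C8 is the central carbon of the guanidine. It bears one amino group that stays as it is, the imine nitrogen N5, and the amino nitrogen N6 with the hydrogen H6. In the other reactant C3 is the imine carbon, and its neighbour C2 is a methylene carbon with a methyl group on it. Set the reactants beside the products and four bonds differ. C3-N5 forms and C2-H6 forms. C2-C3 breaks and N6-H6 breaks. Inside the guanidine, C8-N5 drops to a single bond, while C8-N6 rises to a double bond. The reacting atoms N5, C8, N6, H6, C2 and C3 form a ring of six atoms at the transition state.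

What would one expect from the structures alone? The forecaster reasoned that pulling a carbon-carbon single bond apart and expelling an alkane should be costly. It reasoned that C2 would have to carry carbanion-like character, and that nothing on the ethyl group would stabilise this. The forecaster thought the amino groups on C8 would help the guanidine side, but it expected the barrier to remain high. It also expected C2-C3 to be stretched strongly at the saddle point, since C2 should be released before it could accept H6. The bond N6-H6 was expected to be only moderately elongated, and C2-C3 was expected to be the more advanced of these two.

The saddle point and the energies are the RGD1 data set's: electronic energies at B3LYP-D3/TZVP in the gas phase, each side as the set optimised it, each molecule on its own. The set assigned the saddle point to this reaction with a trained classifier and reports no path followed from it at a DFT level. Bond orders (Wiberg, IAO basis) and IAO charges are ours, at B3LYP-D3(BJ)/def2-SVP on the set's geometries.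

Now the geometry of the ring. The optimised saddle point has lengths of 1.80 Å for C2-H6 and 1.49 Å for C3-N5 and 1.08 Å for N6-H6 and 2.18 Å for C2-C3 at the transition state. On the breaking carbon-carbon bond: the forecast of 2.20 Å for C2-C3 is 0.02 Å longer than the calculated value and counts as a hit. For the bond from nitrogen to hydrogen, the forecast of 1.30 Å for N6-H6 is 0.22 Å longer than the calculated value. How far has each bond come? In bond-order terms, C2-C3 has made 59% of its change in bond order, and N6-H6 has made 21% of its change in bond order. The blind forecast that C2-C3 would be further along than N6-H6 at the transition state holds: at the transition state, C2-C3 is further along than N6-H6. The new bond to nitrogen deserves a look as well: C3-N5 has made 80% of its change in bond order at the transition state. At the other new bond, C2-H6 has made 16% of its change in bond order. Over the whole ring, on average the four forming and breaking bonds stand at 44% of their change in bond order, and the transition state is central.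

Only now the energies. The calculation finds a 62.6 kcal/mol barrier above the separate reactants. As to that height, the blind forecast of 55.0 kcal/mol for the barrier lies 7.6 kcal/mol under the calculated value. Comparing the two sides yields a -3.8 kcal/mol reaction energy. The way back meets a reverse barrier of 66.5 kcal/mol above the separate products.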